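`Clc1cccc([N:2]=[N+:5]=[N-:3])c1.CO/[CH:9]=[CH:7]/C#N`

The ring in which the bonds change has five atoms, N2, N5, N3, C7 and C9, and the drawn reaction shows where each one comes from: `Clc1cccc([N:2]=[N+:5]=[N-:3])c1.CO/[CH:9]=[CH:7]/C#N>>CO[C@@H:9]1[N:2](c2cccc(Cl)c2)[N:5]=[N:3][C@H:7]1C#N`. As drawn, from left to right, this step is a 1,3-dipolar cycloaddition of an azide to an alkene. The three nitrogens make up the azide chain, with N2 carrying the chlorinated aryl ring; C9 carries the methoxy group and C7 the cyano group. Two new bonds close the ring: N2-C9 and N3-C7. C9-C7 drops to a single bond, and so does N2-N5.

What has to be known before anyone quotes a height for this ring closure? Which energy is meant, counted from where, and with which method? Does the figure move when vibrations enter, when heat enters, when free energy enters? Does the standard state matter? Does the method matter on the same structures? And where does the step end?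

A height means nothing until its terms are named. For what comes now, unless something else is named, barriers are counted from the separated molecules and given in electronic energy, in the gas phase, at ωB97M-V/def2-TZVP//B3LYP-D3(BJ)/def2-SVP. On those terms the saddle point has a 21.8 kcal/mol barrier in electronic energy above the separated molecules at ωB97M-V/def2-TZVP//B3LYP-D3(BJ)/def2-SVP in the gas phase.

What happens once the vibrations are counted at their zero point? The corrected figure is a 22.3 kcal/mol barrier in electronic energy with zero-point energy above the separated molecules at ωB97M-V/def2-TZVP//B3LYP-D3(BJ)/def2-SVP in the gas phase. The barrier, counted from the separated molecules, moves by 0.5 kcal/mol when electronic energy with zero-point energy takes the place of electronic energy at B3LYP-D3(BJ)/def2-SVP in the gas phase: the two values count as about the same.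

Heat is the next thing to ask about. The enthalpy of activation is the heat content of the saddle point minus that of the separated molecules. For this saddle point the calculation finds a 22.0 kcal/mol barrier in enthalpy above the separated molecules at ωB97M-V/def2-TZVP//B3LYP-D3(BJ)/def2-SVP in the gas phase. The barrier, counted from the separated molecules, moves by 0.2 kcal/mol when enthalpy takes the place of electronic energy at B3LYP-D3(BJ)/def2-SVP in the gas phase: the two values count as about the same.

What does the free energy say in its plain harmonic form? Here the step faces a 34.6 kcal/mol barrier in free energy (harmonic, 1 atm) above the separated molecules at ωB97M-V/def2-TZVP//B3LYP-D3(BJ)/def2-SVP in the gas phase. The barrier, counted from the separated molecules, rises by 12.8 kcal/mol when free energy (harmonic, 1 atm) takes the place of electronic energy at B3LYP-D3(BJ)/def2-SVP in the gas phase.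

Does the treatment of the low modes matter? Handled in the second way, they bring a 35.9 kcal/mol barrier in free energy (low modes after Grimme, 1 atm) above the separated molecules at ωB97M-V/def2-TZVP//B3LYP-D3(BJ)/def2-SVP in the gas phase. The barrier, counted from the separated molecules, rises by 14.1 kcal/mol when free energy (low modes after Grimme, 1 atm) takes the place of electronic energy at B3LYP-D3(BJ)/def2-SVP in the gas phase.

And the standard state? One answer is a 32.7 kcal/mol barrier in free energy (harmonic, 1 M) above the separated molecules at ωB97M-V/def2-TZVP//B3LYP-D3(BJ)/def2-SVP in the gas phase. The barrier, counted from the separated molecules, rises by 10.9 kcal/mol when free energy (harmonic, 1 M) takes the place of electronic energy at B3LYP-D3(BJ)/def2-SVP in the gas phase. The other answer is a 34.1 kcal/mol barrier in free energy (low modes after Grimme, 1 M) above the separated molecules at ωB97M-V/def2-TZVP//B3LYP-D3(BJ)/def2-SVP in the gas phase. The barrier, counted from the separated molecules, rises by 12.3 kcal/mol when free energy (low modes after Grimme, 1 M) takes the place of electronic energy at B3LYP-D3(BJ)/def2-SVP in the gas phase.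

What remains to be tested is the method itself, with the structures held fixed. Level after level on the same structures (the saddle point and the minima on both sides, from B3LYP-D3(BJ)/def2-SVP), the barrier in electronic energy above the separated molecules in the gas phase reads 15.8 kcal/mol at B3LYP-D3(BJ)/def2-SVP, 21.0 kcal/mol at ωB97X-D/6-311+G(d,p), 19.6 kcal/mol at ωB97X-D/def2-SVP and 21.8 kcal/mol at ωB97M-V/def2-TZVP. How far does each new method stand from the method of the geometry? Set against B3LYP-D3(BJ)/def2-SVP, ωB97X-D/6-311+G(d,p)//B3LYP-D3(BJ)/def2-SVP raises the barrier, counted from the separated molecules, by 5.2 kcal/mol; both barriers are in electronic energy in the gas phase. Set against B3LYP-D3(BJ)/def2-SVP, ωB97X-D/def2-SVP//B3LYP-D3(BJ)/def2-SVP raises the barrier, counted from the separated molecules, by 3.8 kcal/mol; both barriers are in electronic energy in the gas phase.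

Where does the step lead, once the ring is closed? The path shows a reaction energy of -10.3 kcal/mol in electronic energy between the minima at the two ends of the path at B3LYP-D3(BJ)/def2-SVP in the gas phase. The step ends with a reaction energy of -17.1 kcal/mol in electronic energy between the minima at the two ends of the path at ωB97M-V/def2-TZVP//B3LYP-D3(BJ)/def2-SVP in the gas phase.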